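Let us start with the bonds in `C/[CH:3]=[CH:2]/[CH-:7][N+:9](c1ccccc1Cl)=[CH2:1]>>C[C@@H:3]1[CH2:1][N:9](c2ccccc2Cl)[CH:7]=[CH:2]1`. C1-C3 forms, and it is the one new sigma bond on the board. N9-C1 drops to a single bond. C2-C3 drops to a single bond as well, and C7-C2 rises to a double bond. The formal charges on N9 and C7 are gone on the right, where a five-membered ring stands. As drawn, from left to right, this step is a 1,5-electrocyclisation of a C-vinyl azomethine ylide.

One saddle point, and we can quote its barrier in several ways. How high is it in bare electronic energy? Where does it stand when we change the kind of energy? What do other levels give on the same geometries? And what does a continuum medium do?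

What follows is electronic energy at ωB97M-V/def2-TZVP on geometries from B3LYP-D3(BJ)/def2-SVP in the gas phase, with each barrier counted from the reactant at its lowest located minimum, wherever nothing else is named. For this closure, the calculation finds an 8.7 kcal/mol barrier above the reactant at its lowest located minimum, in electronic energy at ωB97M-V/def2-TZVP//B3LYP-D3(BJ)/def2-SVP in the gas phase.

Now we go through the kinds of energy, one at a time. Zero-point energy is the vibrational energy that a molecule keeps even in its lowest quantum state. With that term included, the closure has an 8.7 kcal/mol barrier above the reactant at its lowest located minimum, in electronic energy with zero-point energy at ωB97M-V/def2-TZVP//B3LYP-D3(BJ)/def2-SVP in the gas phase. Enthalpy comes next, and here the step shows an 8.0 kcal/mol barrier above the reactant at its lowest located minimum, in enthalpy at ωB97M-V/def2-TZVP//B3LYP-D3(BJ)/def2-SVP in the gas phase. Free energy gives the step a 9.6 kcal/mol barrier above the reactant at its lowest located minimum, in free energy (harmonic, 1 atm) at ωB97M-V/def2-TZVP//B3LYP-D3(BJ)/def2-SVP in the gas phase. On the standard state of one molar, the step has a 9.6 kcal/mol barrier above the reactant at its lowest located minimum, in free energy (harmonic, 1 M) at ωB97M-V/def2-TZVP//B3LYP-D3(BJ)/def2-SVP in the gas phase. Treating the low modes differently, we write down a 9.3 kcal/mol barrier above the reactant at its lowest located minimum, in free energy (low modes after Grimme, 1 atm) at ωB97M-V/def2-TZVP//B3LYP-D3(BJ)/def2-SVP in the gas phase. With both changes in place, the closure has a 9.3 kcal/mol barrier above the reactant at its lowest located minimum, in free energy (low modes after Grimme, 1 M) at ωB97M-V/def2-TZVP//B3LYP-D3(BJ)/def2-SVP in the gas phase.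

Let us keep the geometries and change the level. On the geometries optimised at B3LYP-D3(BJ)/def2-SVP, the saddle point's and those of the minima on both sides, the barrier in electronic energy above the reactant at its lowest located minimum in the gas phase comes to 9.3 kcal/mol at B3LYP-D3(BJ)/def2-SVP, 7.7 kcal/mol at B3LYP-D3(BJ)/6-31G(d), 7.3 kcal/mol at M06-2X/6-31G(d), 8.3 kcal/mol at PBE0-D3(BJ)/def2-SVP and 8.7 kcal/mol at ωB97M-V/def2-TZVP. Now we take the levels one by one against the level of the geometries. Starting with the same functional, from B3LYP-D3(BJ)/def2-SVP to B3LYP-D3(BJ)/6-31G(d)//B3LYP-D3(BJ)/def2-SVP the barrier, counted from the reactant at its lowest located minimum, falls by 1.6 kcal/mol; both barriers are in electronic energy in the gas phase. Turning to the next functional, from B3LYP-D3(BJ)/def2-SVP to M06-2X/6-31G(d)//B3LYP-D3(BJ)/def2-SVP the barrier, counted from the reactant at its lowest located minimum, falls by 2.0 kcal/mol; both barriers are in electronic energy in the gas phase. For the last comparison, from B3LYP-D3(BJ)/def2-SVP to PBE0-D3(BJ)/def2-SVP//B3LYP-D3(BJ)/def2-SVP the barrier, counted from the reactant at its lowest located minimum, moves by 1.0 kcal/mol: the two values count as about the same; both barriers are in electronic energy in the gas phase.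

The continuum media come last, and we have four of them on the board. For the first, at B3LYP-D3(BJ)/def2-SVP, in electronic energy, a conductor-like polarizable continuum model of acetonitrile in place of the gas phase moves the barrier, counted from the reactant at its lowest located minimum, by 0.5 kcal/mol: the two values count as about the same. For the second, at B3LYP-D3(BJ)/def2-SVP, in electronic energy, the SMD (solvation model based on density) continuum model of acetonitrile in place of the gas phase moves the barrier, counted from the reactant at its lowest located minimum, by 0.1 kcal/mol: the two values count as about the same. For the third, at B3LYP-D3(BJ)/def2-SVP, in electronic energy, a conductor-like polarizable continuum model of toluene in place of the gas phase moves the barrier, counted from the reactant at its lowest located minimum, by 0.3 kcal/mol: the two values count as about the same. For the fourth, at B3LYP-D3(BJ)/def2-SVP, in electronic energy, the SMD (solvation model based on density) continuum model of toluene in place of the gas phase moves the barrier, counted from the reactant at its lowest located minimum, by 0.1 kcal/mol: the two values count as about the same.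

Where does the step lead? The closure has a reaction energy that comes to -47.5 kcal/mol between the minima at the two ends of the path, in electronic energy at ωB97M-V/def2-TZVP//B3LYP-D3(BJ)/def2-SVP in the gas phase. The closure shows a reaction energy that comes to -40.8 kcal/mol between the minima at the two ends of the path, in electronic energy at B3LYP-D3(BJ)/def2-SVP in the gas phase.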